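Let us put the two structures side by side on the board and begin where the forecaster began. The forecaster pictured a migration of the cyano group from one side of a three-carbon unit to the other, through a ring of five reacting atoms. We can read the frame of that off the drawings ourselves. The reactant is `N[C@H:1]([C:6]#[N:5])[C:7]#[CH:9]`, with an amino group, a cyano group and an ethynyl group all on C1. The product is `N[CH:1]=[C:7]=[CH:9][N+:5]#[C-:6]`, an allene that carries the amino group on C1 and an isocyano group on C9. Between the two drawings C1-C6 breaks and C9-N5 forms. The cyano group lets go through its carbon and is bound again through its nitrogen.

Now the forecaster's reasoning toward its numbers. The forecaster reasoned that the ring of five atoms would force a bent arrangement on the migrating group, and that this should cost energy. The forecaster argued that the amino group on C1 should matter a great deal. It reasoned that a stretching C1-C6 would pull electron density toward the departing cyano fragment, and that the lone pair of the amino nitrogen could feed into C1 in return. The forecaster expected negative charge on the cyano fragment and positive charge on the amino-bearing carbon part at the transition state. In the forecaster's view that polarisation should bring the barrier down, and it should also allow C1-C6 to be well stretched while C9-N5 would be only slightly made. The forecaster thought that turning a nitrile into an isocyanide should cost energy, and that the change from alkyne to allene would give back little of it. The forecaster concluded that the transition state should be central.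

Before we write any number on the board, we say where the numbers come from.

The data set of Grambow, Pattanaik and Green reports no path followed down from this saddle point; it checked that the motion of the imaginary mode fits the bonds that change. The saddle point and the energies at B97-D3/def2-mSVP are the set's: electronic energies in the gas phase, each side as the set optimised it. Ours, at B3LYP-D3(BJ)/def2-SVP on the set's geometries, are the bond orders (Wiberg, IAO basis), the IAO charges and any energy named at that level.

We look at the geometry of the saddle point before anything else. The calculation gives lengths of 2.41 Å for C9-N5 and 2.56 Å for C1-C6 at the transition state. For scale, we write beside them what the calculation gives for the same two bonds where they are whole: a C1-C6 distance of 1.48 Å in the reactant, and a C9-N5 distance of 1.39 Å in the product.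

Next we ask what the bond orders say about these two contacts. The calculation finds a C1-C6 bond order of 0.16 at the transition state and a C9-N5 bond order of 0.13. On the share of change for each: C1-C6 has made 85% of its change in bond order, and C9-N5 has made 12% of its change in bond order. On their mean: the two forming and breaking bonds have made 48% of their change in bond order on average. The cyano group itself shows a C6-N5 bond order of 2.77. In the three-carbon unit we find a C1-C7 bond order of 1.23 and a C7-C9 bond order of 2.48.

Where does the charge sit? We take the migrating fragment atom by atom. For its carbon the calculation gives a charge of 0.13 e on C6 in the reactant and a charge of -0.32 e on C6 at the transition state. For its nitrogen it gives a charge of -0.21 e on N5 in the reactant and a charge of -0.39 e on N5 at the transition state. On the carbon frame, we read a charge of -0.03 e on C1 in the reactant and a charge of 0.15 e on C1 at the transition state. At the alkyne terminus there is a charge of -0.20 e on C9 in the reactant and a charge of 0.04 e on C9 at the transition state.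

Now the energies, one line each on the board. The calculation gives a barrier of 59.0 kcal/mol above the reactant. For the two sides against each other it gives a reaction energy of 4.2 kcal/mol. For the way back it gives a reverse barrier above the product that comes to 54.8 kcal/mol.

That leaves us to go through the forecast item by item. On the position of the transition state: the blind forecast that the transition state would be central holds: this is a central transition state. On the bond that forms: the blind forecast of 2.05 Å for C9-N5 at the transition state came out 0.36 Å too short. On the bond that breaks: the forecast of 2.25 Å for C1-C6 came out 0.31 Å too short. On the height of the barrier: the blind forecast of 38.0 kcal/mol for the barrier came out 21.0 kcal/mol too low.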